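Student: Can you take me through what this molecule does when it comes apart, bond by bond, from start to finish?

Tutor: Gladly. Let us begin at the reactant end of the path, with `COC(=O)C[C@@H:8](C)[c:1]1[n:4][o:7][c:5](=O)[o:6]1`. Its ring has five atoms. Going round from C1 we meet N4, O7, C5 and O6, and O6 is joined back to C1. C5 also carries a carbonyl oxygen outside the ring. C1 holds the side chain through C8, a carbon that bears a hydrogen, a methyl group and a methylene leading on to the methyl ester. That ester group stands unchanged on both sides of the arrow.

Now read the other side of the arrow: `COC(=O)C[C@@H:8](C)[N:4]=[C:1]=[O:6]` and `O=[C:5]=[O:7]`. The step drawn here, read from left to right, is a loss of carbon dioxide from a dioxazolone to an isocyanate (the Lossen type). In the isocyanate, C8 stands on N4, N4 is joined to C1, and C1 is joined to O6. The carbon dioxide holds C5, O7 and the carbonyl oxygen of the ring. So C8-N4 forms, while C8-C1, N4-O7 and C5-O6 break: one new bond and three lost. C8 and N4 are both bonded to C1 in the reactant, so the new bond joins two neighbours of C1. Along the way, C1-O6 rises to a double bond, and so does O7-C5.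

For what follows, energies are given in electronic energy at B3LYP-D3(BJ)/def2-SVP in the gas phase, unless something else is named, and a barrier is counted from the minimum at the reactant end of the path. Likewise, by bond order is meant the Wiberg bond order in the IAO basis, by charge the IAO charge.

Let us walk along the path. Turn to the ring atoms O6 and O7, and to C8 and N4: 24% into the stretch of the path in which the bonds change, the electronic energy at B3LYP-D3(BJ)/def2-SVP in the gas phase stands at 33.3 kcal/mol above the minimum at the reactant end of the path; C8-N4 is 2.31 Å long (bond order 0.05), C8-C1 is 1.54 Å long (0.89), N4-O7 is 1.75 Å long (0.61), C5-O6 is 1.98 Å long (0.35).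

Where does the transition state lie? The transition state comes at 36% of the stretch of the path in which the bonds change. The calculation finds a barrier of 37.5 kcal/mol in electronic energy above the minimum at the reactant end of the path at B3LYP-D3(BJ)/def2-SVP in the gas phase. Beside it stands a barrier of 41.5 kcal/mol in electronic energy above the minimum at the reactant end of the path at ωB97M-V/def2-TZVP//B3LYP-D3(BJ)/def2-SVP in the gas phase.

How far have the four bonds come at that saddle point? The four forming and breaking bonds have made 45% of their change in bond order at the transition state, on average: by that measure (under 40% early, over 60% late) it is central; where it lies on the way, in per cent of the stretch, is another measure.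

And do the bonds change together or one after the other? Along the path N4-O7 changes before C8-N4, and along the path C8-C1 lags behind C5-O6. Along the path the bonds change in one stage.

Now turn to C8, the atom shared by C8-C1 and C8-N4: 51% into the stretch of the path in which the bonds change, the electronic energy at B3LYP-D3(BJ)/def2-SVP in the gas phase stands at 31.6 kcal/mol above the minimum at the reactant end of the path; C8-N4 is 2.09 Å long (bond order 0.31), C8-C1 is 1.68 Å long (0.59), N4-O7 is 2.18 Å long (0.10), C5-O6 is 2.36 Å long (0.06). At 51% of that stretch the path is not yet at its end: the energy there lies 80.0 kcal/mol above the minimum at the product end of the path. The calculation gives a reaction energy in electronic energy between the minima at the two ends of the path at B3LYP-D3(BJ)/def2-SVP in the gas phase that comes to -48.4 kcal/mol.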